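What has to happen to the ring in `CC[C:10]1=[C:6](C(C)(C)C)[O:3][C:4](=[O:7])[C:2]1=[O:1]>>CC[C:10]([C:6](C(C)(C)C)=[O:3])=[C:2]=[O:1].[C-:4]#[O+:7]`, and how high is the barrier for it?

Start with the bonds. O3-C4 breaks and C4-C2 breaks, and these are the only two bonds lost; nothing new forms between atoms that were apart in the reactant. Everything else is a change of order among bonds that stay.

Now look at the reactant as drawn. It is a five-membered ring of C2, O3, C4, C6 and C10. C4 is a carbonyl carbon with O7 on it, and it is bonded to the ring oxygen O3 and to C2. C2 is also a carbonyl carbon, with O1 on it, and the ring double bond joins C6 and C10. C6 carries the tert-butyl group and C10 the ethyl group.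

Take away C4 with O7. C4 is held in the ring by exactly two bonds, so breaking both sets it free with O7 as its one partner. C4-O7 rises to a triple bond, and this fragment is carbon monoxide, `[C-]#[O+]`. The ring is then open, and a chain remains. O3 stays on C6 alone, so O3-C6 rises to a double bond, and C6 becomes a ketone carbon next to the tert-butyl group. C2 stays bonded to O1 and C10, and C2-C10 rises to a double bond. C10-C6 drops to a single bond. C2 now has double bonds on both sides, to C10 and to O1, so the organic product `CC[C:10](=[C:2]=[O:1])[C:6](=[O:3])C(C)(C)C` is a ketene with the ketone group and the ethyl group on C10.

The calculation treats all of this as a single step, so the question is the height of one saddle point.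

Each number in a solvent rests on single points at the gas-phase geometries, in electronic energy at B3LYP-D3(BJ)/def2-SVP, and is set against the gas phase; the barrier is counted from the minimum at the reactant end of the path; up to 0.5 kcal/mol counts as about the same. For this ring opening the calculation finds a barrier of 34.7 kcal/mol in the gas phase. In acetonitrile the conductor-like model raises the barrier by 3.3 kcal/mol and SMD raises it by 4.6 kcal/mol. In toluene the conductor-like model raises the barrier by 1.8 kcal/mol and SMD raises it by 2.9 kcal/mol. Acetonitrile leaves the barrier 1.5 kcal/mol above where toluene leaves it, both in the conductor-like model. The charges are IAO charges. The labelled atoms are, as drawn, the ring atoms C2, O3, C4, C6 and C10 and the carbonyl oxygens O1 and O7; at them O3-C4 and C4-C2 break, O3-C6 and C2-C10 rise to double bonds, C4-O7 rises to a triple bond and C10-C6 drops to a single bond. The labelled atoms bear about as much charge, whatever its sign, at the transition state as at the reactant end of the path. Of every 100 steps computed alike whose labelled atoms bear about as much charge, signs aside, at the transition state, acetonitrile in the conductor-like model lowers the barrier in 51, leaves it about the same in 33 and raises it in 16: this step is one of the 16 with the higher barrier; in SMD acetonitrile raises this step's barrier.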